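`FC(F)(F)c1cccc(/[CH:8]=[S+:2]/[O-:3])c1.FC(F)(F)[C:6]#[CH:1]`

Five atoms make up the ring in which the bonds change: C8, S2 and O3 from one molecule, C6 and C1 from the other. Drawn out in full, the reaction is `FC(F)(F)c1cccc(/[CH:8]=[S+:2]/[O-:3])c1.FC(F)(F)[C:6]#[CH:1]>>FC(F)(F)c1cccc([C@H:8]2[S:2][O:3][C:6](C(F)(F)F)=[CH:1]2)c1`.

The aryl compound is `[O-]/[S+]=C/c1cccc(C(F)(F)F)c1`, labelled `FC(F)(F)c1cccc(/[CH:8]=[S+:2]/[O-:3])c1`. Its working part is a chain of three atoms. C8 is double-bonded to S2, and S2 carries O3 through a single bond, with a formal plus charge on S2 and a formal minus charge on O3. C8 also holds one hydrogen and a phenyl ring, and that ring has a trifluoromethyl group meta to C8.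

The other molecule is `C#CC(F)(F)F`, labelled `FC(F)(F)[C:6]#[CH:1]`, a small terminal alkyne. C1 is the end carbon and holds a hydrogen. C6 is the inner carbon and holds a trifluoromethyl group.

Now the bond changes, as drawn. C8-C1 forms and O3-C6 forms, joining the two ends of the chain to the two ends of the triple bond. C8-S2 drops to a single bond, and C1-C6 drops to a double bond.

The product is `FC(F)(F)C1=C[C@@H](c2cccc(C(F)(F)F)c2)SO1`, labelled `FC(F)(F)c1cccc([C@H:8]2[S:2][O:3][C:6](C(F)(F)F)=[CH:1]2)c1`. Its ring has five atoms, in the order C8, S2, O3, C6, C1 and back to C8. S2 and O3 are neutral now, and they sit side by side in the ring. C8 holds its hydrogen and its aryl ring, along with S2 and C1, so it carries four different groups and is drawn as one mirror form. C1 keeps its hydrogen and C6 keeps its trifluoromethyl group, with the ring double bond between those two carbons. The product therefore has one trifluoromethyl group on the ring carbon bonded to oxygen, and the other on the aryl ring attached to the ring carbon bonded to sulfur.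

For this reaction's class there is a card, counted over 44 reactions that we computed ourselves; as drawn, each is a 1,3-dipolar cycloaddition of a sulfine (a thiocarbonyl oxide) to an alkyne, and each has a path that joins its two ends; all of them are computed here along the path that bonds the substituted carbon of the alkyne to the oxygen end of the dipole, and vary in the group trans to the oxygen on the thiocarbonyl S-oxide's hydrogen-bearing carbon and in the group on the triple bond; the card was counted without this reaction, of which the same holds. Energies are electronic energies at ωB97M-V/def2-TZVP//B3LYP-D3(BJ)/def2-SVP in the gas phase; a barrier counts from the separated molecules. The card's median barrier, 17.9 kcal/mol, serves as the estimate for this reaction; eight of ten of the card's barriers lie between 15.9 kcal/mol and 20.4 kcal/mol. Tried on its own members, each left out in turn, the median of the others misses the calculated barrier by 1.3 kcal/mol on the mean; 75% of these estimates lie within two kcal/mol. Computed for this reaction itself, the barrier is 17.3 kcal/mol. Against the card's middle eight tenths this barrier lies inside the span. The estimate is 0.6 kcal/mol too high; this miss is smaller than the card's mean error, 1.3 kcal/mol. At the saddle point, C8-C1: between 2.06 Å and 2.24 Å in eight of ten of the card's reactions, 2.10 Å in their median, which is the estimate, 2.24 Å in the calculation, 0.14 Å apart; O3-C6: between 2.13 Å and 2.42 Å in eight of ten of the card's reactions, 2.36 Å in their median, which is the estimate, 2.10 Å in the calculation, 0.26 Å apart. Which of the two forming bonds is the longer, the estimate has wrong: it says O3-C6, the calculation C8-C1. The saddle point is early, judged by how far the bond changes have come.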